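`C[C:2](=[CH:1]/N)/[C:6](N)=[CH:9]\C`

The ring in which the bonds change holds four atoms at the saddle point, C1, C2, C9 and C6, in the step `C[C:2](=[CH:1]/N)/[C:6](N)=[CH:9]\C>>C[C@:2]12[C@H:1](N)[C@@:6]1(N)[C@H:9]2C`. Two carbon-carbon bonds form and two carbon-carbon double bonds become single bonds: this pattern the step shares with the other members of its class, steps that start from one molecule, all from a public data set, all recomputed at one level. The class takes in which changing bonds share an atom and leaves out all else in a structure; in size the members go up to 9 non-hydrogen atoms. The reactant is an open-chain diene with the four carbons C1, C2, C6 and C9 in a row. C1 is a methine carbon bearing an amino group, joined by a double bond to C2, which bears a methyl group. C2 is linked by a single bond to C6, which bears the second amino group, and C6 is joined by a double bond to C9, a methine carbon bearing the second methyl group. Both double bonds are drawn with a defined geometry. C6-C1 forms and C2-C9 forms, while C2-C1 drops to a single bond and C6-C9 drops to a single bond. The product is a bicyclobutane: two three-membered rings, one of C1, C2 and C6, the other of C2, C6 and C9, share the bond between C2 and C6. On this skeleton C1 and C6 now bear the amino groups, C2 and C9 the methyl groups, and all four carbons are drawn as stereocentres. The two barriers are taken from the minimum at the reactant end of the path; one level serves throughout, B3LYP-D3(BJ)/def2-SVP in the gas phase, for geometries and harmonic frequencies too; in this class one molecule passes through the saddle point. To the electronic barrier is added the change in zero-point energy, the energy that a molecule's vibrations keep even at absolute zero. For this step the calculation gives 77.1 kcal/mol in electronic energy and 74.9 kcal/mol with zero-point energy: its correction is -2.2 kcal/mol. 45 steps counted for the class: a median correction of -1.7 kcal/mol, four in five between -2.5 kcal/mol and -0.2 kcal/mol; this step's correction lies inside that range. For a further step of the class: its electronic barrier less 1.7 kcal/mol, margin 1.5 kcal/mol: enough in at least four of five counted steps. On this step the rule predicts 75.4 kcal/mol, the calculation finds 74.9 kcal/mol, 0.5 kcal/mol away, inside the margin.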